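Two bonds have to be made in the step `C[N+:5](=[CH2:3])[N-:8]C(=O)C(F)(F)F.COC(=O)[CH:7]=[CH2:2]>>COC(=O)[C@H:7]1[N:8](C(=O)C(F)(F)F)[N:5](C)[CH2:3][CH2:2]1`: C3-C2 and N8-C7. C3-N5 drops to a single bond, and C2-C7 drops to a single bond. The step drawn here, read from left to right, is a 1,3-dipolar cycloaddition of an azomethine imine to an alkene. In `[CH2:3]=[N+:5](C)[N-:8]C(=O)C(F)(F)F`, N5 carries a methyl group and a formal positive charge and is doubly bonded to the methylene carbon C3, and the neighbouring N8 carries a formal negative charge and the trifluoroacetyl group. In `[CH2:2]=[CH:7]C(=O)OC`, C7 carries the methoxycarbonyl group and is doubly bonded to the terminal methylene carbon C2. The three atoms C3, N5 and N8 form a chain whose two ends are C3 and N8, and these ends are the atoms that gain a new bond, C3 to C2 and N8 to C7. The drawn product `COC(=O)[C@@H:7]1[CH2:2][CH2:3][N:5](C)[N:8]1C(=O)C(F)(F)F` contains a five-membered ring with two adjacent nitrogen atoms. The methyl, trifluoroacetyl and methoxycarbonyl groups are all retained on the ring. In the drawn product, N5 and N8 carry no formal charge. There, C7 is a stereocentre bearing hydrogen, the methoxycarbonyl group, N8 and C2. The calculation follows an exo transition state, s-cis at the carbonyl group on C7.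

What follows is electronic energy at B3LYP-D3(BJ)/def2-SVP in the gas phase, with each barrier counted from the complex of the two partners, wherever nothing else is named. By bond order is meant the Wiberg bond order in the IAO basis, by charge the IAO charge. The path runs in one stage. The atom pairs to watch are C3 with C2 and N8 with C7. In the calculation, the point at 2% of the stretch of the path in which the bonds change has an electronic energy at B3LYP-D3(BJ)/def2-SVP in the gas phase of 3.0 kcal/mol above the complex of the two partners, with 2.68 Å for C3-C2 (bond order 0.08), 2.64 Å for N8-C7 (0.06). Where along this stretch does the transition state lie? The transition state is reached at 37% of the stretch of the path in which the bonds change. How high is that saddle point? Its height comes out as a barrier of 8.2 kcal/mol at B3LYP-D3(BJ)/def2-SVP in the gas phase, in electronic energy, above the complex of the two partners. Beside it stands a barrier of 12.8 kcal/mol at ωB97M-V/def2-TZVP//B3LYP-D3(BJ)/def2-SVP in the gas phase, in electronic energy, above the complex of the two partners. Do C3-C2 and N8-C7 change together or one after the other? Along the path C3-C2 changes before N8-C7. Which of the two has come further at the transition state? At the transition state, N8-C7 is less advanced than C3-C2. How far have the two forming bonds come there? The two forming bonds have made 32% of their change in bond order at the transition state, on average: by that measure (under 40% early, over 60% late) it is early; where it lies on the way, in per cent of the stretch, is another measure. Attention then turns once more to the pairs C3, C2 and N8, C7. The point at 75% of the stretch of the path in which the bonds change has an electronic energy at B3LYP-D3(BJ)/def2-SVP in the gas phase of 6.0 kcal/mol below the complex of the two partners, with 1.58 Å for C3-C2 (bond order 0.92), 2.00 Å for N8-C7 (0.59). At 75% of that stretch the path is not yet at its end: the energy there lies 25.6 kcal/mol above the minimum at the product end of the path. The calculation gives a reaction energy of -31.6 kcal/mol at B3LYP-D3(BJ)/def2-SVP in the gas phase, in electronic energy, between the minima at the two ends of the path.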